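`[CH:3]#[N+:8][CH2-:1].COC(OC)[CH:4]=[C:2](C)C>>COC(OC)[C@@H:4]1[CH2:1][N:8]=[CH:3][C:2]1(C)C`

`[CH:3]#[N+:8][CH2-:1].CC(C)C[CH:4]=[C:2](C)C>>CC(C)C[C@@H:4]1[CH2:1][N:8]=[CH:3][C:2]1(C)C`

The two reactions drawn here belong to one class: read from left to right, each is a 1,3-dipolar cycloaddition of a nitrile ylide to an alkene.

One thing separates the two drawings, the group on C4: the dimethoxymethyl member carries a dimethoxymethyl group there, a carbon with one hydrogen and two methoxy groups, and the isobutyl member carries an isobutyl group, a methylene joined to a carbon with two methyl groups. Everything else is shared. One reactant in both is the nitrile ylide: C3 is a terminal carbon with one hydrogen, triple-bonded to the positively charged N8, and N8 is joined to C1, a methylene carbon with the formal negative charge. The other reactant in both is a trisubstituted alkene, with C4 double-bonded to C2 and two methyl groups on C2. Two bonds form: C3-C2 and C1-C4. C2-C4 drops to a single bond, and C3-N8 drops to a double bond. No bond is drawn as breaking. The varied group sits directly on C4, an atom that gains a bond, and stays there in the product. Each product is a five-membered ring holding one nitrogen and one carbon-nitrogen double bond. In the ring, C2 keeps its two methyl groups, and C4, with one hydrogen and the varied group, is a stereocentre as drawn.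

Both kinds of energy are computed on one set of geometries, optimised at B3LYP-D3(BJ)/def2-SVP, with the harmonic frequencies from there; for either member a barrier is the height above the separated molecules; a gap is called only where it is larger than 1.0 kcal/mol; all barriers here come from one level, B3LYP-D3(BJ)/def2-SVP, in the gas phase; for the free energies every molecule counts as an ideal gas at 1 atm and 298.15 K; at the saddle point the two molecules move as one: of two molecules' translation and rotation only one molecule's is left, and the free energy counts that loss where the electronic energy does not.

For the dimethoxymethyl member the barrier in electronic energy is 5.2 kcal/mol, for the isobutyl member it is 9.6 kcal/mol: the dimethoxymethyl member has the lower barrier, by 4.4 kcal/mol.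

In free energy, the dimethoxymethyl member has a barrier of 19.6 kcal/mol and the isobutyl member one of 23.2 kcal/mol: the dimethoxymethyl member has the lower barrier, by 3.6 kcal/mol.

From electronic energy to free energy the dimethoxymethyl member's barrier moves by +14.4 kcal/mol and the isobutyl member's by +13.6 kcal/mol; the isobutyl member's barrier less the dimethoxymethyl member's makes a gap of +4.4 kcal/mol before the change and of +3.6 kcal/mol after, a move of 0.8 kcal/mol.

Across 128 counted pairs of 130 reactions in this class, a barrier's move has a median size of 13.2 kcal/mol, a gap's move one of 0.3 kcal/mol, and eight of ten gaps move by no more than 0.7 kcal/mol; the order that is called in electronic energy, in 94 pairs, stands in free energy in 92, is turned round in none and is too close to call in 2; this pair is one of those counted.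

Should a further pair of this class come up, the gap in electronic energy carries over to free energy as it is, within 0.7 kcal/mol in eight cases of ten; a single barrier is another matter: its median move, 13.2 kcal/mol, is at least twice the gap's, 0.3 kcal/mol; these numbers leave aside how near the harmonic treatment comes to the truth.

The gap of this pair moves by 0.8 kcal/mol, which lies beyond the 0.7 kcal/mol that covers eight cases of ten; and the order stands: the lower barrier is the dimethoxymethyl member's in electronic energy and in free energy.

How often such an estimate holds was counted on some computed cases of the class; for further cases it may hold less often.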